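I start with what the forecaster had. It could see the structures, the bonds that change, the level and the medium. It could see no number from the calculation. So I lay out the same drawing: `O=C1CC[N+:8](=[CH2:6])[N-:2]1.C/[CH:3]=[CH:7]\C=O>>C[C@H:3]1[N:2]2C(=O)CC[N:8]2[CH2:6][C@H:7]1C=O`. As drawn, from left to right, this step is a 1,3-dipolar cycloaddition of an azomethine imine to an alkene. Partner A is `[CH2:6]=[N+:8]1CCC(=O)[N-:2]1`, which bears N2, C6 and N8, and partner B is `C/[CH:3]=[CH:7]\C=O`, which bears C3 and C7.

I read the drawing step by step. Partner A carries a five-membered ring. N2 bears the negative charge and N8 the positive one. C6 sits outside the ring, doubly bonded to N8. In partner B, C3 carries the methyl group and C7 the formyl group. The alkene is cis. Two bonds form: C6-C7 and N2-C3. C6-N8 drops to a single bond. C7-C3 drops to a single bond too. That much is fixed by the drawing.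

Now I retell the forecaster's road to its guesses. The forecaster reasoned that N2 was the nucleophilic end of the dipole. The forecaster reasoned that the aldehyde group made C3 the electrophilic position of the alkene. It reasoned that the N2-C3 pairing would be the leading interaction. The forecaster thought that C6-C7 should lag, since C7 was less polarized toward the iminium carbon C6. The forecaster assumed that nitrogen-carbon bonds were intrinsically shorter than carbon-carbon bonds. It expected N2-C3 to be the shorter of the two distances at the saddle point. The forecaster guessed one distance for each forming bond. The forecaster concluded that the position would be central. On the energy, the forecaster reasoned that the dipole would be reactive. It expected partner B to be a good dipolarophile. The forecaster thought that the methyl group and the cis alkene would add some cost. The forecaster guessed one figure for the barrier above the separated molecules.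

My turn with the calculation. It locates a saddle point with a single imaginary frequency of 376i cm-1. I take the carbon-carbon contact and find C6-C7 measuring 2.22 Å at the transition state. The forecast of 2.35 Å for C6-C7 is 0.13 Å longer than the calculated value and counts as a hit. Next comes the nitrogen end, with N2-C3 measuring 2.05 Å. The forecast of 2.05 Å for N2-C3 is exactly the calculated value and counts as a hit. In the finished product I note C6-C7 measuring 1.54 Å at the product end of the path and N2-C3 measuring 1.44 Å.

Distances alone leave me short of a yardstick, so I fix one: by bond order is meant the Wiberg bond order in the IAO basis, by charge the IAO charge, at B3LYP-D3(BJ)/def2-SVP. The saddle point carries a C6-C7 bond order of 0.35 at the transition state and an N2-C3 bond order of 0.44. The two old bonds stand at a C6-N8 bond order of 1.40 and a C7-C3 bond order of 1.33. I convert the forming bonds into progress. C6-C7 stands at 35% of its change in bond order, and N2-C3 stands at 44% of its change in bond order. Along the path the bonds change in one stage. On average the two forming bonds stand at 40% of their change in bond order at the transition state. The blind forecast that the transition state would be central does not hold: the saddle point is early.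

Energy is the last question on my list. I fix the convention: unless something else is named, an energy here is an electronic energy at ωB97M-V/def2-TZVP on geometries from B3LYP-D3(BJ)/def2-SVP in the gas phase and a barrier is counted from the separated molecules. The whole step comes to a -43.4 kcal/mol reaction energy in electronic energy between the separate, relaxed molecules of the two sides at ωB97M-V/def2-TZVP//B3LYP-D3(BJ)/def2-SVP in the gas phase. For the saddle point itself I have a barrier that comes to 4.4 kcal/mol in electronic energy above the separated molecules at ωB97M-V/def2-TZVP//B3LYP-D3(BJ)/def2-SVP in the gas phase. The blind forecast of 16.0 kcal/mol for the barrier in electronic energy above the separated molecules at ωB97M-V/def2-TZVP//B3LYP-D3(BJ)/def2-SVP in the gas phase lies 11.6 kcal/mol over the calculated value.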